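We begin with what the forecaster could see: the drawn structures and the bonds that change, and none of the calculated numbers. So let us put the step on the board as it saw it: `COC(=O)C[N-:2]/[N+:4](C)=[N:5]/C.[CH:3]#[CH:9]>>COC(=O)C[N:2]1[N:4](C)[N:5](C)[CH:3]=[CH:9]1`. The step drawn here, read from left to right, is a 1,3-dipolar cycloaddition of an azimine to an alkyne. Partner A is `C/[N:5]=[N+:4](\C)[N-:2]CC(=O)OC`, which bears N2, N4 and N5, and partner B is `[CH:3]#[CH:9]`, which bears C3 and C9.

Let us read the drawing slowly. In partner A a chain of three nitrogens runs N2, N4, N5. N2 carries the formal negative charge and a methylene group bearing the ester group. N4 carries the formal positive charge and a methyl group. N5 carries a methyl group and a double bond to N4. Partner B is just C3 and C9 joined by a triple bond. Two bonds must form, N5-C3 and N2-C9, and the product is a five-membered ring. N5-N4 drops to a single bond, and C3-C9 is drawn as a double bond in the product.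

The forecaster reasoned that the occupied orbitals of partner A would lie high, and it expected donation from them into the empty orbital of partner B. Partner B should be a weak acceptor, and that should keep the barrier from being very low. The forecaster reasoned that a strongly nucleophilic partner A and the bonding gained on ring closure would hold the barrier down, and it guessed a value from that balance. The forecaster thought that N2 would be the more nucleophilic end of partner A. The forecaster expected the N2-C9 bond to be the more advanced at the transition state, with N5-C3 the longer of the two. A strongly exothermic step should leave both forming bonds long at the transition state, and the forecaster expected a slightly bent alkyne. The forecaster concluded that the transition state would sit on the early side of the path.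

Now we turn to the calculation. How high is the climb? What follows is electronic energy at B3LYP-D3(BJ)/def2-TZVP on geometries from B3LYP-D3(BJ)/def2-SVP in the gas phase wherever nothing else is named, with each barrier counted from the separated molecules. The first figure on our board is a 21.3 kcal/mol barrier in electronic energy above the separated molecules at B3LYP-D3(BJ)/def2-SVP in the gas phase. The second figure is a 24.6 kcal/mol barrier in electronic energy above the separated molecules at B3LYP-D3(BJ)/def2-TZVP//B3LYP-D3(BJ)/def2-SVP in the gas phase. The blind forecast of 15.0 kcal/mol for the barrier in electronic energy above the separated molecules at B3LYP-D3(BJ)/def2-TZVP//B3LYP-D3(BJ)/def2-SVP in the gas phase came out 9.6 kcal/mol too low. Across the whole step the calculation has a -46.3 kcal/mol reaction energy in electronic energy between the separate, relaxed molecules of the two sides at B3LYP-D3(BJ)/def2-TZVP//B3LYP-D3(BJ)/def2-SVP in the gas phase.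

What does the climb ask of each partner? The electronic distortion energy of partner B at B3LYP-D3(BJ)/def2-SVP in the gas phase, 8.7 kcal/mol, is smaller than that of partner A, 21.5 kcal/mol. Once distorted, the two partners meet with an electronic interaction energy of -9.0 kcal/mol between the two distorted partners at the transition state at B3LYP-D3(BJ)/def2-SVP in the gas phase. On the orbital side of the board we write the HOMO of partner A at -5.5 eV at B3LYP-D3(BJ)/def2-SVP and the LUMO of partner A at -0.9 eV at B3LYP-D3(BJ)/def2-SVP. Beside them go the HOMO of partner B at -8.0 eV at B3LYP-D3(BJ)/def2-SVP and the LUMO of partner B at 1.0 eV at B3LYP-D3(BJ)/def2-SVP. The gap from the HOMO of partner B to the LUMO of partner A at B3LYP-D3(BJ)/def2-SVP, 7.1 eV, is larger than the gap from the HOMO of partner A to the LUMO of partner B at B3LYP-D3(BJ)/def2-SVP, 6.4 eV.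

Let us look at the saddle point itself, where the reacting atoms form a ring of five atoms. The optimised structure has an N5-C3 distance of 2.15 Å at the transition state. The forecast of 2.30 Å for N5-C3 came out 0.15 Å too long, which counts as a hit. For the other new bond it has an N2-C9 distance of 2.14 Å. The forecast of 2.15 Å for N2-C9 came out 0.01 Å too long, which counts as a hit. The finished ring has an N5-C3 distance of 1.42 Å at the product end of the path and an N2-C9 distance of 1.42 Å.

Distances are one measure, and we want a second one. By bond order is meant the Wiberg bond order in the IAO basis, by charge the IAO charge, at B3LYP-D3(BJ)/def2-SVP. The two new bonds show an N5-C3 bond order of 0.33 at the transition state and an N2-C9 bond order of 0.33. The old framework shows an N5-N4 bond order of 1.33, an N4-N2 bond order of 1.29 and a C3-C9 bond order of 2.56. And what passes between the partners? Partner A has given up 0.07 e of charge at the transition state, and partner B has taken up 0.07 e of charge at the transition state.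

How far have the bonds come? N5-C3 stands at 29% of its change in bond order at the transition state, and N2-C9 stands at 31% of its change in bond order. The saddle point carries a synchronicity of 0.97 at the transition state. The path has a single stage. The two forming bonds have made 30% of their change in bond order on average at the transition state. The blind forecast that the transition state would be early holds: the saddle point is early.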